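On the left of `COC(OC)[C:6](=[O:9])/[CH:3]=[C:1](/C)[O:5][SiH3:4]>>COC(OC)/[C:6]([O:9][SiH3:4])=[CH:3]/[C:1](C)=[O:5]`, a silyl group sits on O5, and O5 is bonded to C1. C1 also bears a methyl group and is joined by a double bond to C3. C6 bears the dimethoxymethyl group and the carbonyl oxygen O9. As drawn, from left to right, this step is a 1,5-shift of a silyl group between the two oxygens of a silyl enol ether of a 1,3-dicarbonyl compound. O5-Si4 breaks and O9-Si4 forms. C1-O5 and C6-C3 each rise to a double bond, while C3-C1 and O9-C6 each drop to a single bond.

The forecaster pictured a closed cyclic transition state with silicon bridging both oxygens. It reasoned that silicon can expand its coordination and that the silyl group is small. The barrier should then lie below that of a sigmatropic shift across carbon. The forecaster argued that the strong oxygen-silicon bond would be partly broken at the saddle point, so some barrier should remain. The forecaster judged the two sides closely related, each with a silyl enol ether conjugated to a ketone. The effects of the dimethoxymethyl group on either flank should largely cancel, and the step should be close to thermoneutral and perhaps slightly uphill.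

For the numbers, the level is ωB97M-V/def2-TZVP//B3LYP-D3(BJ)/def2-SVP in the gas phase and the energies are given in electronic energy, unless something else is named; a barrier is counted from the reactant at its lowest located minimum. The calculation finds a barrier in electronic energy above the reactant at its lowest located minimum at ωB97M-V/def2-TZVP//B3LYP-D3(BJ)/def2-SVP in the gas phase that comes to 3.5 kcal/mol. The blind forecast of 17.0 kcal/mol for the barrier in electronic energy above the reactant at its lowest located minimum at ωB97M-V/def2-TZVP//B3LYP-D3(BJ)/def2-SVP in the gas phase lies 13.5 kcal/mol over the calculated value.

Zero-point energy is the first term to enter, and the calculation arrives at a barrier in electronic energy with zero-point energy above the reactant at its lowest located minimum at ωB97M-V/def2-TZVP//B3LYP-D3(BJ)/def2-SVP in the gas phase that comes to 3.5 kcal/mol. The thermal terms come next, in a barrier in enthalpy above the reactant at its lowest located minimum at ωB97M-V/def2-TZVP//B3LYP-D3(BJ)/def2-SVP in the gas phase that comes to 3.0 kcal/mol. The free energy of activation is the free-energy gap between the saddle point and the reactant at a given temperature and standard state, the quantity that enters the rate of a step. The harmonic treatment gives a barrier in free energy (harmonic, 1 atm) above the reactant at its lowest located minimum at ωB97M-V/def2-TZVP//B3LYP-D3(BJ)/def2-SVP in the gas phase that comes to 4.6 kcal/mol. Going from electronic energy to free energy (harmonic, 1 atm) at B3LYP-D3(BJ)/def2-SVP in the gas phase raises the barrier, counted from the reactant at its lowest located minimum, by 1.1 kcal/mol. The treatment of the low modes comes next, with a barrier in free energy (low modes after Grimme, 1 atm) above the reactant at its lowest located minimum at ωB97M-V/def2-TZVP//B3LYP-D3(BJ)/def2-SVP in the gas phase that comes to 4.1 kcal/mol. Passing to the other standard state brings a barrier in free energy (harmonic, 1 M) above the reactant at its lowest located minimum at ωB97M-V/def2-TZVP//B3LYP-D3(BJ)/def2-SVP in the gas phase that comes to 4.6 kcal/mol and a barrier in free energy (low modes after Grimme, 1 M) above the reactant at its lowest located minimum at ωB97M-V/def2-TZVP//B3LYP-D3(BJ)/def2-SVP in the gas phase that comes to 4.1 kcal/mol.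

The zero of the count is a choice of its own, and from the other starting point the calculation has a barrier in electronic energy above the minimum at the reactant end of the path at ωB97M-V/def2-TZVP//B3LYP-D3(BJ)/def2-SVP in the gas phase that comes to 3.5 kcal/mol.

The path closes with a reaction energy of -1.3 kcal/mol in electronic energy between the minima at the two ends of the path at ωB97M-V/def2-TZVP//B3LYP-D3(BJ)/def2-SVP in the gas phase. The two sides also show a reaction energy of -1.3 kcal/mol in electronic energy between the separate, relaxed molecules of the two sides at ωB97M-V/def2-TZVP//B3LYP-D3(BJ)/def2-SVP in the gas phase. A further figure is a reaction energy of -0.7 kcal/mol in electronic energy between the minima at the two ends of the path at B3LYP-D3(BJ)/def2-SVP in the gas phase. The blind forecast of 1.0 kcal/mol for the reaction energy in electronic energy between the separate, relaxed molecules of the two sides at ωB97M-V/def2-TZVP//B3LYP-D3(BJ)/def2-SVP in the gas phase lies 2.3 kcal/mol over the calculated value.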